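`COc1ccc([NH2+:5][BH3-:1])cc1.C[N:8]=[CH2:9]`

A para-methoxyphenyl group sits on N5 and a methyl group on N8 in `COc1ccc([NH2+:5][BH3-:1])cc1.C[N:8]=[CH2:9]>>COc1ccc([NH:5][BH2:1])cc1.C[NH:8][CH3:9]`.

As drawn, from left to right, this step is a transfer of two hydrogens from an amine borane to an imine.

What does each molecule bring to the reacting atoms? The amine borane carries a formal positive charge on N5 and a formal negative charge on B1. N5 holds H5 and one further hydrogen, and B1 holds H1 and two further hydrogens. In the imine, C9-N8 is drawn double, and C9 is a methylene end.

Which bonds change? H5 passes from N5 to N8: H5-N5 breaks and H5-N8 forms. H1 passes from B1 to C9: B1-H1 breaks and H1-C9 forms. C9-N8 drops to a single bond.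

What stands on the right of the arrow? The amine borane gives `[BH2:1][NH:5]c1ccc(OC)cc1`, which has no formal charge on N5 or B1. The imine gives `C[NH:8][CH3:9]`, in which N8 bears the former H5 and C9 is a methyl group.

The level is B3LYP-D3(BJ)/def2-SVP throughout, and the kind of energy is electronic; the zero of every barrier is the separated molecules; a solvent model enters by single points alone, on the geometries optimised in the gas phase.

For this step the calculation gives a barrier of 2.4 kcal/mol in the gas phase and of 8.9 kcal/mol in a conductor-like polarizable continuum model of acetonitrile, and the shift is +6.5 kcal/mol.

Looking at all 122 counted steps of this class, this change of medium moves the barrier by +9.4 kcal/mol in the median; +6.9 kcal/mol to +11.1 kcal/mol covers eight of ten steps; this step is not one of the counted; it lies below that span.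

When a further step of the class is taken up, the estimate of the barrier in the conductor-like model of acetonitrile is the value in the gas phase plus 9.4 kcal/mol, plus or minus 2.5 kcal/mol (so far does the span reach from its median); what the margin covers is the shift's spread among the counted steps, not a model's error.

Taking this step as the case, 2.4 kcal/mol plus 9.4 kcal/mol is 11.8 kcal/mol, beside 8.9 kcal/mol computed in the conductor-like model of acetonitrile; the gap, 2.9 kcal/mol, lies outside the margin; with nothing added the gap would be 6.5 kcal/mol. With the geometries unchanged, a better level, ωB97M-V/def2-TZVP, gives this step a gas-phase barrier of 10.9 kcal/mol.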